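`c1ccc([N+:4](=[CH2:9])[O-:8])cc1.CS[C:5]#[C:1]C`

Two bonds have to be made: C9-C5 and O8-C1. I write the step out: `c1ccc([N+:4](=[CH2:9])[O-:8])cc1.CS[C:5]#[C:1]C>>CS[C:5]1=[C:1](C)[O:8][N:4](c2ccccc2)[CH2:9]1`. The step drawn here, read from left to right, is a 1,3-dipolar cycloaddition of a nitrone to an alkyne.

I read the left side now. In the nitrone `[CH2:9]=[N+:4]([O-:8])c1ccccc1`, N4 carries the phenyl ring, O8 and the methylene carbon C9. N4 has the formal plus charge and O8 the formal minus charge. In the alkyne `C[C:1]#[C:5]SC`, C5 carries the methylthio group and C1 carries the methyl group. That fixes the pairing. C5, the carbon with sulfur on it, must join C9. C1, the carbon with the methyl group, must join O8.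

Now the right side. I count a ring of five atoms in `CS[C:5]1=[C:1](C)[O:8][N:4](c2ccccc2)[CH2:9]1`: O8, N4, C9, C5, C1. C9-N4 drops to a single bond. C5-C1 is triple on the left and double on the right, and that double bond stays inside the ring. N4 keeps the phenyl ring and stays joined to O8. C9 keeps its two hydrogens. Neither formal charge remains on the right. No bond is drawn as broken. So the drawing gives me the connections, and I am done with it. Everything past this needs the calculation.

Time to walk the path from the reactant end. I settle the bookkeeping next. The level is B3LYP-D3(BJ)/def2-SVP in the gas phase, the energies are given in electronic energy and a barrier is counted from the complex of the two partners, unless something else is named. By bond order is meant the Wiberg bond order in the IAO basis.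

I look at the pair C9 and C5, and at the pair O8 and C1. 27% into the stretch of the path in which the bonds change, the electronic energy at B3LYP-D3(BJ)/def2-SVP in the gas phase stands at 11.5 kcal/mol above the complex of the two partners; C9-C5 is 2.39 Å long (bond order 0.18), O8-C1 is 2.29 Å long (0.17).

I note that and move on to the top of the climb. Where does the transition state lie? The transition state lies at 36% of the stretch of the path in which the bonds change. How high is the barrier there? The calculation gives a barrier of 12.6 kcal/mol at B3LYP-D3(BJ)/def2-SVP in the gas phase, in electronic energy, above the complex of the two partners. Beside it stands a barrier of 15.0 kcal/mol at ωB97M-V/def2-TZVP//B3LYP-D3(BJ)/def2-SVP in the gas phase, in electronic energy, above the complex of the two partners.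

Is this transition state early or late? At the transition state the two forming bonds stand, on average, at 28% of their change in bond order; under 40% counts as early and over 60% as late, so it is early; the per cent of the stretch measures something else, the place on the way. Along the path the bonds change in one stage.

I return to C9-C5 and O8-C1. 76% into the stretch of the path in which the bonds change, the electronic energy at B3LYP-D3(BJ)/def2-SVP in the gas phase stands at 18.1 kcal/mol below the complex of the two partners; C9-C5 is 1.66 Å long (bond order 0.89), O8-C1 is 1.67 Å long (0.79). From the point at 76% of that stretch the energy has 28.8 kcal/mol yet to fall to the minimum at the product end of the path. The step carries a reaction energy of -46.9 kcal/mol at B3LYP-D3(BJ)/def2-SVP in the gas phase, in electronic energy, between the minima at the two ends of the path.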